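Notes for later: one saddle point, four levels.

The step as drawn is `CC[C:6]#[N+:3][S-:5].C1CC[C:9](=[O:7])C1>>CC[C:6]1=[N:3][S:5][O:7][C:9]12CCCC2`. C6 carries an ethyl group and is triple-bonded to N3, which bears the formal plus charge. N3 also holds S5, the end atom of the chain, with the formal minus charge. On the other partner, C9 is the carbonyl carbon of a five-membered carbon ring: it is double-bonded to O7 and has two ring methylene groups as neighbours.

The step drawn here, read from left to right, is a 1,3-dipolar cycloaddition of a nitrile sulfide to a carbonyl group. This way round is one of two ways in which these two partners could add; calculation alone does not settle which way such partners take in an experiment.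

Reading the product side: C6-C9 and S5-O7 are the two bonds that form. C6-N3 is drawn triple on the left and double on the right, and C9-O7 drops to a single bond. The new ring holds C6, N3, S5, O7 and C9, five atoms in all, and C9 is shared with the old carbon ring. How high is the barrier to making this ring? How far does that number differ from level to level, and what about the reaction energy?

The saddle point and the minima on both sides were optimised at B3LYP-D3(BJ)/def2-SVP; every other level here is a single point on those structures. The level is B3LYP-D3(BJ)/def2-SVP in the gas phase, the energies are given in electronic energy and a barrier is counted from the separated molecules, unless something else is named. The starting number for these notes is a barrier that comes to 19.9 kcal/mol in electronic energy above the separated molecules at B3LYP-D3(BJ)/def2-SVP in the gas phase.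

Now the other levels, one at a time. The single points open with a barrier that comes to 28.5 kcal/mol in electronic energy above the separated molecules at B3LYP/def2-SVP//B3LYP-D3(BJ)/def2-SVP in the gas phase. A change of basis set gives a barrier that comes to 22.9 kcal/mol in electronic energy above the separated molecules at B3LYP-D3(BJ)/def2-TZVP//B3LYP-D3(BJ)/def2-SVP in the gas phase. A change to another functional, with the original basis set, gives a barrier that comes to 19.1 kcal/mol in electronic energy above the separated molecules at PBE0-D3(BJ)/def2-SVP//B3LYP-D3(BJ)/def2-SVP in the gas phase.

Now the reaction energies, in the same order. The optimisation level has a reaction energy of -11.6 kcal/mol in electronic energy between the separate, relaxed molecules of the two sides at B3LYP-D3(BJ)/def2-SVP in the gas phase. The first single point has a reaction energy of -2.8 kcal/mol in electronic energy between the separate, relaxed molecules of the two sides at B3LYP/def2-SVP//B3LYP-D3(BJ)/def2-SVP in the gas phase. Next comes a reaction energy of -11.4 kcal/mol in electronic energy between the separate, relaxed molecules of the two sides at B3LYP-D3(BJ)/def2-TZVP//B3LYP-D3(BJ)/def2-SVP in the gas phase. The last one is a reaction energy of -18.2 kcal/mol in electronic energy between the separate, relaxed molecules of the two sides at PBE0-D3(BJ)/def2-SVP//B3LYP-D3(BJ)/def2-SVP in the gas phase.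

Back to the barrier, this time setting each single point against the optimisation level. For the first of them, from B3LYP-D3(BJ)/def2-SVP to B3LYP/def2-SVP//B3LYP-D3(BJ)/def2-SVP the barrier, counted from the separated molecules, rises by 8.6 kcal/mol; both barriers are in electronic energy in the gas phase. For the change of basis set, from B3LYP-D3(BJ)/def2-SVP to B3LYP-D3(BJ)/def2-TZVP//B3LYP-D3(BJ)/def2-SVP the barrier, counted from the separated molecules, rises by 3.0 kcal/mol; both barriers are in electronic energy in the gas phase. And for the change of functional, from B3LYP-D3(BJ)/def2-SVP to PBE0-D3(BJ)/def2-SVP//B3LYP-D3(BJ)/def2-SVP the barrier, counted from the separated molecules, moves by 0.8 kcal/mol: the two values count as about the same; both barriers are in electronic energy in the gas phase. Outside that comparison, ωB97M-V/def2-TZVP, which benchmarks usually find more accurate, gives this step a reaction energy of -21.7 kcal/mol on the same geometries. ωB97M-V/def2-TZVP also gives this step a barrier of 24.8 kcal/mol, though there it is not clearly the better level.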